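Let us start with the bonds, and you can tick them off against the labelled equation `C[CH:1]=[CH2:8].O=[C:2](O)[CH:4](O)[OH:9]>>O[CH:4]=[O:9].C[CH:1]([C:2](=O)O)[CH3:8]`. Two bonds form: C8-H9 and C1-C2. Two bonds break: H9-O9 and C2-C4. Beside these, C4-O9 rises to a double bond and C1-C8 drops to a single bond.

Who brings what? The alkene `[CH2:8]=[CH:1]C` brings C1 and C8. The other molecule, `O=[C:2](O)[CH:4](O)[OH:9]`, brings the carboxyl carbon C2, its neighbour C4, and the hydroxyl group made of O9 and H9. What leaves the scene? C4 and O9 go off in `[O:9]=[CH:4]O`, while C2 and H9 end up on neighbouring carbons of `CC(C)C(=O)O`.

Now count the reacting atoms: C1, C2, C4, O9, H9, C8. At the saddle point these form a ring of six atoms. That saddle point, and the minima on both sides of it, were optimised at B3LYP-D3(BJ)/def2-SVP in the gas phase. Every other level you will meet today is a single point on those geometries.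

Here is what stays open. How high is the barrier of this step? What does another level make of it? And what is the part of the dispersion term?

Before any energy, you need the convention: barriers are counted from the separated molecules; unless something else is named they are given in electronic energy, in the gas phase, at B3LYP-D3(BJ)/def2-SVP.

Shifts come before barriers. Take away the dispersion term and keep everything else; what do you learn? You learn that at B3LYP-D3(BJ)/def2-SVP, in electronic energy, the D3(BJ) dispersion term lowers the barrier, counted from the separated molecules, by 7.1 kcal/mol. Then go to the other named level, and set against B3LYP-D3(BJ)/def2-SVP, M06-2X/def2-TZVP//B3LYP-D3(BJ)/def2-SVP raises the barrier, counted from the separated molecules, by 11.0 kcal/mol, both in electronic energy in the gas phase.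

Now the barriers themselves: with the saddle point and the minima on both sides kept as optimised at B3LYP-D3(BJ)/def2-SVP, the barrier in electronic energy above the separated molecules in the gas phase comes to 49.5 kcal/mol at B3LYP-D3(BJ)/def2-SVP, 56.7 kcal/mol at B3LYP/def2-SVP and 60.6 kcal/mol at M06-2X/def2-TZVP.

And what of the reaction energy, counted between the two sides? For the geometry's own level the calculation gives a reaction energy in electronic energy between the separate, relaxed molecules of the two sides at B3LYP-D3(BJ)/def2-SVP in the gas phase that comes to -32.1 kcal/mol. With the dispersion term left out, you get a reaction energy in electronic energy between the separate, relaxed molecules of the two sides at B3LYP/def2-SVP//B3LYP-D3(BJ)/def2-SVP in the gas phase that comes to -31.0 kcal/mol. The third level yields a reaction energy in electronic energy between the separate, relaxed molecules of the two sides at M06-2X/def2-TZVP//B3LYP-D3(BJ)/def2-SVP in the gas phase that comes to -28.5 kcal/mol.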